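The 3-chlorophenyl member is `Clc1cccc(/[CH:8]=[CH:3]/[CH2:9][B:5](Cl)Cl)c1>>Clc1cccc([C@H:8]([B:5](Cl)Cl)[CH:3]=[CH2:9])c1`, and the trimethylsilyl member is `C[Si](C)(C)/[CH:8]=[CH:3]/[CH2:9][B:5](Cl)Cl>>C[Si](C)(C)[C@H:8]([CH:3]=[CH2:9])[B:5](Cl)Cl`. Taken from left to right as drawn, the one reaction is a 1,3-borotropic shift of an allylboron compound and so is the other.

The single change between the two structures is the group on C8: a 3-chlorophenyl ring in the 3-chlorophenyl member, a trimethylsilyl group in the trimethylsilyl member. The left-hand side of each reaction is an open three-carbon chain, C8, C3 and C9, with a dichloroboryl group bonded through B5 to the methylene carbon C9. The right-hand side is a branched isomer of that molecule, with a terminal vinyl group made up of C3 and C9 and with C8 now a stereocentre. In both members, the right-hand side has the new bond B5-C8, and B5-C9 is lost. In the same step, C3-C8 drops to a single bond and C9-C3 rises to a double bond. The changed group stands directly on C8, an atom whose bonds change, on both sides of each reaction. It is bonded there through a ring carbon in the 3-chlorophenyl member, with the ring chlorine further off, and through silicon in the trimethylsilyl member. On the left-hand side, C3 and C9 lie between C8 and B5; on the right-hand side, the group and B5 share C8.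

Reactants and products keep the structures optimised at B3LYP-D3(BJ)/def2-SVP, where their harmonic frequencies are computed as well; a reaction energy is, for both members, the difference between the reactant and the product, each at its lowest located minimum, left-hand side subtracted from right-hand side; what is compared throughout is the reaction energy at B3LYP-D3(BJ)/def2-SVP in the gas phase; reaction energies are ranked with their signs, the more negative being the lower, and not ranked at 1.0 kcal/mol or less apart; in the zero-point-corrected energy each molecule's electronic energy is raised by the zero-point energy of its harmonic vibrations. For the reaction energy in electronic energy the calculation returns 6.0 kcal/mol for the 3-chlorophenyl member and -5.6 kcal/mol for the trimethylsilyl member: a difference of 11.6 kcal/mol, and the trimethylsilyl member lies lower. The reaction energies in the zero-point-corrected energy are 5.8 kcal/mol (the 3-chlorophenyl member) and -5.4 kcal/mol (the trimethylsilyl member); the two differ by 11.2 kcal/mol, with the trimethylsilyl member the lower. On paper, the trimethylsilyl member's reaction forwards and the 3-chlorophenyl member's backwards add up to an exchange, whose energy is the trimethylsilyl member's reaction energy less the 3-chlorophenyl member's. As the kind of energy changes, the 3-chlorophenyl member's reaction energy shifts by -0.2 kcal/mol, the trimethylsilyl member's by +0.2 kcal/mol; with its sign, the difference is -11.6 kcal/mol before and -11.2 kcal/mol after the change, 0.4 kcal/mol apart. For 88 pairs from 89 reactions of the class, one reaction energy shifts by 0.2 kcal/mol and a pair's difference by 0.4 kcal/mol (median sizes); in eight pairs out of ten the difference changes by 0.6 kcal/mol at most; a lower member can be named in electronic energy in 69 pairs: in the zero-point-corrected energy the same member is lower in 69, the other in none, and the call is too close in none; this pair was itself counted. For a pair of the class that was not counted, the difference in the zero-point-corrected energy can be put equal to the one in electronic energy, a rule that is off by 0.6 kcal/mol or less eight times out of ten; the lower member stays the lower in 69 of 69 pairs that can be ranked; single reaction energies are shifted no more than differences in this class: 0.2 kcal/mol against 0.4 kcal/mol in the median; the accuracy of the harmonic treatment is not what these counts test. The rule, applied to this pair, misses by 0.4 kcal/mol, within the 0.6 kcal/mol allowed; in electronic energy as in the zero-point-corrected energy, the lower reaction energy belongs to the trimethylsilyl member.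

How often such an estimate holds was counted on some computed cases of the class; for further cases it may hold less often.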